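A: For the reaction `n1(c(nc(nc1)NC(=O)c1ccc(-[c:10]2[n:9][n:6][c:7](C)[n:8][n:2]2)cc1)=O)C[C@@H](CO)O.[CH:5]1CC[CH:3]=1>>C(c1ccc(cc1)[C@:10]12[C@H:5]3CC[C@H:3]3[C@@:7]([N:6]=[N:9]1)(C)[N:8]=[N:2]2)(=O)Nc1nc(=O)n(C[C@@H](CO)O)cn1`, what is the barrier, and how long are the two forming bonds at the transition state?

B: Let us go slowly, and begin where the forecaster began. The forecaster reasoned that the electron-poor tetrazine ring of the substrate would act as the diene through C7 and C10. It expected the double bond of the cyclobutene to act as the dienophile through C3 and C5. The drawing shows a cycloaddition of an alkene to a tetrazine, as far as the bicycle that still holds nitrogen.

Read the structures before any number. The substrate holds a six-membered ring of two carbons and four nitrogens. C7 carries the methyl group, and C10 carries the aryl ring, whose para position bears the amide. Two bonds form, C7-C3 and C10-C5. In the product, C5-C3 has dropped to a single bond, and N6-N9 and N2-N8 have risen to double bonds.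

The forecaster saw the drawings, the bonds that change, the method and the questions, but no number.

Take the height of the barrier. The forecaster judged that the four-membered ring would raise the filled orbital of the double bond and make its carbons easier to pyramidalise. This alkene should be more reactive than an ordinary alkene, though much less reactive than a trans cyclic alkene. The para amide on the aryl ring should lower the acceptor orbital of the tetrazine slightly, while the methyl group should weakly oppose that effect. Substitution at both reacting ring carbons was expected to cost a little energy. The forecaster argued that an electronic energy would carry no entropy penalty, and that dispersion attraction between the partners would pull the value down. The forecaster concluded with one figure for the barrier.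

Now the two forming bonds. The forecaster expected both to be long at the transition state. It expected only a mild difference between them because of the symmetry of the alkene. The forecaster reasoned that the methyl-bearing C7 would be the less hindered carbon. Attack there should push developing charge and spin toward C10, where the aryl ring could stabilise them by conjugation. Keeping the aryl group conjugated should also delay pyramidalisation at C10. The forecaster concluded that C7-C3 would be the shorter forming bond and C10-C5 the longer one.

Now to what the calculation holds. A neural network potential named OrbMol v2 produced the structures and energies. The potential approximates ωB97M-V/def2-TZVPD. A small network trained on related steps at the potential's target DFT level corrected both geometries and energies. For the energies, the measure is gas-phase electronic energy, from the separate molecules.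

This step has a barrier that comes to 8.5 kcal/mol. The blind forecast of 11.0 kcal/mol for the barrier ended up 2.5 kcal/mol too high. For the two sides of the step, the calculation returns a -29.7 kcal/mol reaction energy between the isolated, relaxed molecules of the two sides. A single initial conformer underlies the barrier.

Next come the bonds. The charges and the Wiberg bond orders were taken from GFN2-xTB. The old double bond of the cyclobutene appears as C5-C3 with a bond order of 1.51 in the transition structure. The two nitrogen pairs show N6-N9 with a bond order of 1.55 and N2-N8 with a bond order of 1.54. Around C7 the ring has C7-N6 with a bond order of 1.22 and C7-N8 with a bond order of 1.23. Around C10 it has N9-C10 with a bond order of 1.22 and C10-N2 with a bond order of 1.24. The forming bonds show C7-C3 with a bond order of 0.31 and C10-C5 with a bond order of 0.28.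

For scale, the optimised product has C7-C3 measuring 1.54 Å at the product end and C10-C5 measuring 1.55 Å at the product end.

The methyl-bearing carbon has C7-C3 of length 2.12 Å at the transition state. The forecast of 2.20 Å for C7-C3 lay 0.08 Å too long. The aryl-bearing carbon has C10-C5 of length 2.17 Å at the saddle point. The guess of 2.28 Å for C10-C5 came out 0.11 Å too long.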